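`Brc1ccc([C:7](=[CH2:4])[N-:1][N+:6]#[C:5]c2ccccc2)cc1>>Brc1ccc([C:7]2=[N:1][N:6]=[C:5](c3ccccc3)[CH2:4]2)cc1`

`FC(F)[C:7](=[CH2:4])[N-:1][N+:6]#[C:5]c1ccccc1>>FC(F)[C:7]1=[N:1][N:6]=[C:5](c2ccccc2)[CH2:4]1`

As drawn, from left to right, either reaction is a 1,5-electrocyclisation of an N-vinyl nitrile imine.

What stays the same in both reactions is the reacting chain. A methylene end, C4, is doubly bonded to C7; C7 is singly bonded to N1; N1 is bonded to N6; and N6 is triply bonded to C5, which carries a phenyl group. N1 is drawn with a negative charge and N6 with a positive one. In the 4-bromophenyl member and the difluoromethyl member alike, C5-C4 forms, and this new bond joins the two ends of the chain. In the same step, C7-C4 drops to a single bond, N1-C7 rises to a double bond, and C5-N6, drawn triple in the reactant, is drawn double in the product. No link between two atoms breaks.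

The one group that is changed stands on C7. The 4-bromophenyl member has a benzene ring there, with bromine para to the point of attachment; the difluoromethyl member has a carbon bearing two fluorines and one hydrogen. C7 holds no new bond, but it is an end of two bonds whose drawn order changes, and it stands one bond away from C4, an end of the new bond.

Each product is a neutral five-membered ring of three carbons and two adjacent nitrogens. In it, C4 is a ring methylene linking C5 and C7, and the changed group remains on C7.

The level B3LYP-D3(BJ)/def2-SVP and the gas phase apply to every barrier here; the geometries come from B3LYP-D3(BJ)/def2-SVP for both kinds of energy, the harmonic frequencies from the same level; gaps of 1.0 kcal/mol or less are left uncalled; a barrier means, for both members, the height above the reactant at its lowest located minimum; to get the zero-point-corrected energy, the harmonic vibrations' zero-point energy is added to the electronic energy.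

The 4-bromophenyl member comes to a barrier of 16.1 kcal/mol in electronic energy, the difluoromethyl member to one of 18.2 kcal/mol: the two lie 2.1 kcal/mol apart, and the 4-bromophenyl member has the lower barrier.

The 4-bromophenyl member's barrier stands at 15.5 kcal/mol and the difluoromethyl member's at 17.6 kcal/mol in the zero-point-corrected energy; the 4-bromophenyl member's is the lower by 2.1 kcal/mol.

Going from electronic energy to the zero-point-corrected energy, the barrier of the 4-bromophenyl member moves by -0.6 kcal/mol, that of the difluoromethyl member by -0.6 kcal/mol; the gap, the difluoromethyl member's barrier less the 4-bromophenyl member's, stays at +2.1 kcal/mol: unchanged to the tenth.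

Across 86 counted pairs of 59 reactions in this class, a gap moves by 0.1 kcal/mol in the median where a barrier moves by 0.6 kcal/mol (sizes alone), and by 0.1 kcal/mol or less in eight pairs of ten; counted over the 41 pairs whose gap is called in electronic energy: the same order in the zero-point-corrected energy in 36, the other order in none, too close to call in 5; the count takes in this pair too.

If a further pair of this class is in question, the gap in the zero-point-corrected energy is estimated as the gap in electronic energy, plus or minus 0.1 kcal/mol in eight cases of ten; a barrier by itself moves by 0.6 kcal/mol in the median, at least twice as far as a gap (0.1 kcal/mol); these numbers are on the change of the kind of energy alone, not on how true the harmonic treatment is.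

This pair's own move of the gap, 0.0 kcal/mol, lies within the 0.1 kcal/mol that covers eight cases of ten; the 4-bromophenyl member has the lower barrier in electronic energy and in the zero-point-corrected energy alike: the order holds.

How often such an estimate holds was counted on some computed cases of the class; for further cases it may hold less often.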